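`CCCc1cnc([N:7]2[CH2:1][CH2:3][CH:2]([C@:6]3(C)Cc4cc(C5=CCN(S(=O)(=O)CCC)CC5)ccc4O3)[CH2:4][CH2:5]2)nc1`

Start with the part that moves: the six-membered ring C1-C3-C2-C4-C5-N7, the non-aromatic ring in the middle of this molecule. `CCCc1cnc([N:7]2[CH2:1][CH2:3][CH:2]([C@:6]3(C)Cc4cc(C5=CCN(S(=O)(=O)CCC)CC5)ccc4O3)[CH2:4][CH2:5]2)nc1`

No bond forms or breaks: this is a piperidine ring passing out of its chair. Read the neighbours of the ring off the drawing first. N7 carries a pyrimidine ring, bonded through the carbon between its ring nitrogens. C2 carries C6, a quaternary carbon with a methyl group, and C6 sits in a five-membered ring with an oxygen, fused to a benzene ring. Further out, that benzene ring holds a six-membered ring with one double bond and a propylsulfonyl group on its nitrogen, and the pyrimidine holds a propyl chain. OrbMol v2 (a neural network potential) supplied geometries and energies. The chair is the one in which C6 on C2 is equatorial. A chair stands at the start and a boat-like form at the end.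

The forecaster, working blind from the drawing and the motion, treated the ring as a close relative of cyclohexane with local changes at each end. It reasoned that the electron-poor pyrimidine pulled the lone pair of N7 into itself, leaving N7 almost flat and removing some torsional strain around C1-N7 and C5-N7, which made the crossing a little cheaper than in cyclohexane. Keeping that overlap as the ring twisted looked like a minor penalty, as the ring nitrogens of the pyrimidine have no hydrogens to clash with those on C1 and C5. At the far end, the forecaster saw C6 as a bulky centre, comfortable in the chair but picking up gauche contacts as eclipsing set in along C2-C3 and C2-C4, with some relief from rotation of its methyl and oxygen. The propyl and sulfonyl groups it dismissed as spectators. It concluded that the saving at nitrogen and the cost at C6 roughly cancelled, leaving the barrier near the cyclohexane value, and it put the twist-boat at the usual height above the chair for this ring.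

Now the calculation, taken one number at a time. The zero is the first minimum, in gas-phase electronic energy. The saddle point between the two forms sets a barrier of 5.2 kcal/mol. The barrier is that of one initial conformer. For the barrier the forecast stood at 10.0 kcal/mol, 4.8 kcal/mol too high. Then the end point, where the ring has settled into its new minimum. The end lies 2.9 kcal/mol above the start, which leaves a return barrier of 2.3 kcal/mol. On the end minus the start the forecaster gave 5.2 kcal/mol, which is 2.3 kcal/mol too high.

For the geometry, I track two readouts along the path: the ring pucker and the angles at the atom carrying the pyrimidine. In the chair the total pucker of the ring is 0.56 Å, at the transition state 0.58 Å, in the boat-like form 0.71 Å. The total of the bond angles around N7 reads 354° in the transition state, against about 345° in the chair and about 355° in the boat-like form. The potential was trained to match ωB97M-V with def2-TZVPD. One last line for these notes on the step itself. The inverted chair lies beyond this step and was left out.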